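Question: which bonds change in `CCC/[N:3]=[CH:1]/[CH:7]=[CH:5]\[O:6][C:8](C)=O>>CCC[N:3](/[CH:1]=[CH:7]\[CH:5]=[O:6])[C:8](C)=O`, and how high is the barrier of this step?

The reactant `CCC/[N:3]=[CH:1]/[CH:7]=[CH:5]\[O:6][C:8](C)=O` carries a propyl group on N3 and an acetyl group on O6. C8 is the carbonyl carbon of that acetyl group, and beyond O6 it bears a methyl group and its own carbonyl oxygen. The step drawn here, read from left to right, is a 1,5-shift of an acyl group from oxygen to nitrogen.

Between the two reacting ends lies an open chain: N3 is doubly bonded to C1, C1 singly to C7, C7 doubly to C5, and C5 singly to O6. C1, C7 and C5 each bear one hydrogen, and the reactant has no ring. The chain is thus an imine at one end and an enol acetate at the other. As drawn, C1 and O6 stand cis across the C7-C5 double bond.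

The acetyl group changes its partner: N3-C8 forms and O6-C8 breaks. C8 keeps its methyl group and its carbonyl oxygen. Along the chain, C1-C7 rises to a double bond, C5-O6 rises to a double bond, N3-C1 drops to a single bond and C7-C5 drops to a single bond. Every hydrogen stays on its carbon, and the propyl group stays on N3.

The product `CCC[N:3](/[CH:1]=[CH:7]\[CH:5]=[O:6])[C:8](C)=O` is again an open chain. N3 now bears three carbon substituents, the propyl group, the acetyl group and C1, and is an amide nitrogen. C5 is an aldehyde carbon with O6 as its carbonyl oxygen, and N3 and C5 stand cis across the new C1-C7 double bond.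

Barriers from the reactant at its lowest located minimum, in electronic energy, in the gas phase, on geometries optimised at B3LYP-D3(BJ)/def2-SVP. 10.9 kcal/mol at B3LYP-D3(BJ)/def2-SVP, 14.0 kcal/mol at ωB97M-V/def2-TZVP: this step's barrier moves by +3.1 kcal/mol between the two. Among the 106 steps of its class computed alike the median move is +2.3 kcal/mol; between +1.3 kcal/mol and +3.1 kcal/mol lie eight of ten: this step lies at the upper edge of that span. In eight of ten or more of these steps the class's median, added to the barrier at B3LYP-D3(BJ)/def2-SVP, gave the barrier at ωB97M-V/def2-TZVP to within 1.0 kcal/mol: on a next step of the class computed alike allow for that much. For this step too the sum came within the allowance: 13.2 kcal/mol, 0.8 kcal/mol from its barrier at ωB97M-V/def2-TZVP; taken as it is, the barrier at B3LYP-D3(BJ)/def2-SVP misses that at ωB97M-V/def2-TZVP by 3.1 kcal/mol; this step is one of the 106 steps counted.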